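Take this reaction, `Cc1ccc([C:5]#[N+:6][CH-:7]/[CH:3]=[CH:4]/C)cc1>>Cc1ccc([C:5]2=[N:6][CH:7]=[CH:3][C@@H:4]2C)cc1`, and start with the bonds. Which ones have to be made and broken? C5-C4 forms: that is the one new bond you need, and in the drawing nothing breaks. C7-C3 rises to a double bond, C3-C4 drops to a single bond, and C5-N6 drops from a triple to a double bond. Now look at the atoms involved. C5 carries the methylphenyl ring, C4 carries the methyl group, and the formal charges sit on N6 and C7 in the reactant. The product carries no formal charges at all. The new bond closes a five-membered ring of C5, N6, C7, C3 and C4.

As drawn, from left to right, this step is a 1,5-electrocyclisation of a C-vinyl nitrile ylide.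

Where do the structures come from? The saddle point and the minima on both sides were optimised at B3LYP-D3(BJ)/def2-SVP, the geometry's own level. Every other level you meet in this case is a single point on those geometries. That leaves you two questions. How high is the barrier at each level? And how far apart do the numbers stand for this one saddle point?

Unless something else is named, barriers are counted from the reactant at its lowest located minimum and given in electronic energy, in the gas phase, at B3LYP-D3(BJ)/def2-SVP.

Begin with the climb itself. In the calculation the step has a barrier that comes to 12.0 kcal/mol above the reactant at its lowest located minimum, in electronic energy at B3LYP-D3(BJ)/def2-SVP in the gas phase. Now keep the functional and take the other basis set: the same saddle point carries a barrier that comes to 10.6 kcal/mol above the reactant at its lowest located minimum, in electronic energy at B3LYP-D3(BJ)/6-31G(d)//B3LYP-D3(BJ)/def2-SVP in the gas phase. What about another functional? Here the computed step has a barrier that comes to 11.5 kcal/mol above the reactant at its lowest located minimum, in electronic energy at ωB97X-D/def2-SVP//B3LYP-D3(BJ)/def2-SVP in the gas phase.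

Now turn to the far end of the path. What does the step give from reactant to product? The calculation finds a reaction energy of -39.0 kcal/mol between the reactant and the product, each at its lowest located minimum, in electronic energy at B3LYP-D3(BJ)/def2-SVP in the gas phase. With the other basis set, the step comes out with a reaction energy of -41.4 kcal/mol between the reactant and the product, each at its lowest located minimum, in electronic energy at B3LYP-D3(BJ)/6-31G(d)//B3LYP-D3(BJ)/def2-SVP in the gas phase. With the other functional, you have a reaction energy of -47.0 kcal/mol between the reactant and the product, each at its lowest located minimum, in electronic energy at ωB97X-D/def2-SVP//B3LYP-D3(BJ)/def2-SVP in the gas phase.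

Back to the saddle point, and to your second question. How large is each shift? Take the basis set. Going from B3LYP-D3(BJ)/def2-SVP to B3LYP-D3(BJ)/6-31G(d)//B3LYP-D3(BJ)/def2-SVP, in electronic energy in the gas phase, lowers the barrier, counted from the reactant at its lowest located minimum, by 1.4 kcal/mol. Then take the functional. Going from B3LYP-D3(BJ)/def2-SVP to ωB97X-D/def2-SVP//B3LYP-D3(BJ)/def2-SVP, in electronic energy in the gas phase, moves the barrier, counted from the reactant at its lowest located minimum, by 0.5 kcal/mol: the two values count as about the same.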